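The methyl member is `CC(C)O[C:9](=[O:5])[CH:8]=[C:4]=[O:7].C[CH:6]=[O:10]>>CC(C)O[C:9]1=[CH:8][C:4](=[O:7])[O:10][C@H:6](C)[O:5]1`, and the hydrogen member is `CC(C)O[C:9](=[O:5])[CH:8]=[C:4]=[O:7].[CH2:6]=[O:10]>>CC(C)O[C:9]1=[CH:8][C:4](=[O:7])[O:10][CH2:6][O:5]1`.

One class holds both reactions shown: taken from left to right as drawn, either one is a [4+2] cycloaddition of an alpha-oxoketene with a carbonyl compound to a 1,3-dioxin-4-one.

Both reactions share one molecule on the left-hand side: the alpha-oxoketene with its isopropyl ester group, in which C9 carries the carbonyl oxygen O5 and C8 links C9 to the ketene carbon C4. The second molecule on the left-hand side holds a carbonyl group made of C6 and O10: acetaldehyde in the methyl member, formaldehyde in the hydrogen member. The right-hand side of each reaction is a single molecule with a six-membered ring. That ring runs through O5, C9, C8, C4, O10 and C6. Two bonds stand on the right-hand side that the left-hand side lacks, O5-C6 and C4-O10, and each joins one left-hand molecule to the other. No link between two atoms is gone. O5-C9 drops to a single bond, C8-C4 drops to a single bond and C6-O10 drops to a single bond, while C9-C8 rises to a double bond. The one group that is changed stands on C6: a methyl group in the methyl member, a hydrogen atom in the hydrogen member. C6 is an atom whose bonds change, so on the left-hand side the group sits directly on a reacting atom. On the right-hand side it sits on that same atom, the ring member between O5 and O10.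

Lower means further towards the negative; at 1.0 kcal/mol or less apart, two reaction energies are too close to call; reactants and products keep their gas-phase structures, and the solvent model is applied to these in a single-point calculation; neither the kind of energy nor the level changes: each number is an electronic reaction energy at B3LYP-D3(BJ)/def2-SVP; one definition serves both members: right-hand side less left-hand side, taken between the separate, relaxed molecules of the two sides.

The reaction energies in the gas phase are -21.7 kcal/mol (the methyl member) and -24.0 kcal/mol (the hydrogen member); the difference comes to 2.3 kcal/mol, and the lower value belongs to the hydrogen member.

The methyl member's reaction energy in a conductor-like polarizable continuum model of acetonitrile amounts to -21.8 kcal/mol, the hydrogen member's to -25.3 kcal/mol; the hydrogen member's reaction energy is the lower of the two, by 3.5 kcal/mol.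

The hydrogen member's reaction energy less the methyl member's equals the energy of an exchange on paper, in which the hydrogen member's reaction runs forwards and the methyl member's backwards.

The methyl member's reaction energy shifts by -0.1 kcal/mol between the gas phase and the conductor-like model of acetonitrile; the hydrogen member's shifts by -1.3 kcal/mol: the difference goes from -2.3 kcal/mol to -3.5 kcal/mol, a change of 1.2 kcal/mol.

For this class the count runs over 824 pairs, which draw on 468 reactions: the median shift of a reaction energy is 1.7 kcal/mol in size, the median change of a difference 0.5 kcal/mol; eight in ten differences change by 1.1 kcal/mol or less; a lower member can be named in the gas phase in 551 pairs: in the conductor-like model of acetonitrile the same member is lower in 502, the other in 1, and the call is too close in 48; that count includes this pair.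

If the pair is a new one of this class, carry the difference in the gas phase over unchanged; eight times out of ten the difference in the conductor-like model of acetonitrile lies within 1.1 kcal/mol of that; the ranking is kept in 502 of 551 ranked pairs; the 0.5 kcal/mol of a difference compares with 1.7 kcal/mol for a reaction energy on its own: at least double; the accuracy of the continuum model is not what these counts test.

The rule, applied to this pair, misses by 1.2 kcal/mol, outside the 1.1 kcal/mol allowed; the hydrogen member stays the lower member, in the gas phase and in the conductor-like model of acetonitrile.

How often such an estimate holds was counted on some computed cases of the class; for further cases it may hold less often.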